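First thought on seeing `CO[c:3]1o[cH:5][cH:6][cH:8]1.FC[CH:4]=[O:2]>>CO[C@:3]12O[C@H:5]([CH:6]=[CH:8]1)[O:2][C@@H:4]2CF`: the forecaster reasoned that the ring on the left would act as the four-atom component and the carbonyl group on the right as the two-atom component. The step drawn here, read from left to right, is a hetero-Diels-Alder reaction of a diene with a heterodienophile. Partner A is `CO[c:3]1[cH:8][cH:6][cH:5]o1`, which bears C3, C5, C6 and C8, and partner B is `[O:2]=[CH:4]CF`, which bears O2 and C4.

Reading the drawing first. The ring of partner A has five atoms, and its oxygen is bonded to both C3 and C5. C3 carries the methoxy group, C4 is the carbonyl carbon with the fluoromethyl group on it, and O2 is the carbonyl oxygen. Two bonds form, C3-C4 and C5-O2. In the product C8-C6 rises to a double bond, while C3-C8, C6-C5 and C4-O2 each drop to a single bond. The reacting atoms form a ring of six atoms at the transition state, and the arrangement is endo.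

Now the forecast, as I want to remember it. The forecaster reasoned that the methoxy group and the ring oxygen would make partner A electron rich. It reasoned that the fluoromethyl group would draw electron density away from C4, so that the main flow should run from the ring into the carbonyl carbon. The forecaster pictured both new bonds forming in one event, but very unevenly. It pictured positive character spreading toward C5 as C3 neared C4, and it pictured negative character collecting on O2. C3-C4 was thought to be the bond with real progress at the saddle point, and C5-O2 was expected to stay much longer, with little bonding yet. For the height, the forecaster argued that the ring would have to give up its stabilisation and that a carbonyl with no acid activation would be a reluctant partner. It also reasoned that the methoxy group and the electron-poor carbonyl should bring the barrier below that of an unactivated pair. The forecaster judged that the transition state should sit central on the path, since one bond would be advanced while the other would have scarcely begun.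

Now the computed structures. The path runs in one stage. The saddle point has a C3-C4 distance of 1.93 Å at the transition state, and the forecast of 2.08 Å for C3-C4 is 0.15 Å longer than the calculated value and counts as a hit. At the oxygen end, the optimised structure has a C5-O2 distance of 1.99 Å. The forecast of 2.50 Å for C5-O2 is 0.51 Å longer than the calculated value. The two new bonds finish with a C3-C4 distance of 1.59 Å at the product end of the path and a C5-O2 distance of 1.46 Å.

Next, how far the bonds have come. By bond order is meant the Wiberg bond order in the IAO basis, by charge the IAO charge, at B3LYP-D3(BJ)/def2-SVP. The new bonds appear as C3-C4 with a bond order of 0.53 at the transition state and C5-O2 with a bond order of 0.37. Around the ring the calculation has C8-C6 with a bond order of 1.61, C3-C8 with a bond order of 1.16 and C6-C5 with a bond order of 1.24. The carbonyl shows C4-O2 with a bond order of 1.35. C3-C4 stands at 59% of its change in bond order, and C5-O2 stands at 41% of its change in bond order. On average the two forming bonds stand at 50% of their change in bond order. On the position along the path, the blind forecast that the transition state would be central holds: the transition state is central.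

Across the two partners, partner A has given up 0.32 e of charge at the transition state, and partner B has taken up 0.32 e of charge at the transition state. The frontier orbitals come out with the HOMO of partner A at -5.5 eV at B3LYP-D3(BJ)/def2-SVP and the LUMO of partner B at -1.3 eV at B3LYP-D3(BJ)/def2-SVP. The gap from the HOMO of partner B to the LUMO of partner A at B3LYP-D3(BJ)/def2-SVP, 8.2 eV, is larger than the gap from the HOMO of partner A to the LUMO of partner B at B3LYP-D3(BJ)/def2-SVP, 4.2 eV.

Now the energies. Unless something else is named, an energy here is an electronic energy at ωB97M-V/def2-TZVP on geometries from B3LYP-D3(BJ)/def2-SVP in the gas phase and a barrier is counted from the separated molecules. For the split into distortion and interaction, the 30.4 kcal/mol of electronic energy to distort partner A, the 18.7 kcal/mol of electronic energy to distort partner B and the electronic interaction energy of -30.4 kcal/mol between them add up to the barrier of 18.7 kcal/mol in electronic energy above the separated molecules at B3LYP-D3(BJ)/def2-SVP in the gas phase. The step as a whole comes with a reaction energy of -2.8 kcal/mol at ωB97M-V/def2-TZVP//B3LYP-D3(BJ)/def2-SVP in the gas phase, in electronic energy, between the separate, relaxed molecules of the two sides. Going from the gas phase to the SMD (solvation model based on density) continuum model of acetonitrile at B3LYP-D3(BJ)/def2-SVP, in electronic energy, raises the barrier, counted from the separated molecules, by 1.5 kcal/mol. Going from the gas phase to the SMD (solvation model based on density) continuum model of toluene at B3LYP-D3(BJ)/def2-SVP, in electronic energy, moves the barrier, counted from the separated molecules, by 0.9 kcal/mol: the two values count as about the same.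

How high is the climb, then? Keeping the structures of the saddle point and of the minima on both sides as B3LYP-D3(BJ)/def2-SVP gave them, the barrier in electronic energy above the separated molecules in the gas phase is 18.7 kcal/mol at B3LYP-D3(BJ)/def2-SVP, 24.2 kcal/mol at B3LYP/6-31G(d), 23.4 kcal/mol at B3LYP-D3(BJ)/def2-TZVP, 25.3 kcal/mol at ωB97X-D/def2-TZVP and 22.0 kcal/mol at ωB97M-V/def2-TZVP. The blind forecast of 22.0 kcal/mol for the barrier in electronic energy above the separated molecules at ωB97M-V/def2-TZVP//B3LYP-D3(BJ)/def2-SVP in the gas phase is exactly the calculated value and counts as a hit.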